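`Cl[C:5]1=[C:1](c2ccccc2)[O:10][C:9](=[O:6])[C:3]1=[O:4]>>[O+:6]#[C-:9].Cl[C:5]([C:1](c1ccccc1)=[O:10])=[C:3]=[O:4]`

`c1ccc([C:1]2=[C:5](C3CCC3)[C:3](=[O:4])[C:9](=[O:6])[O:10]2)cc1>>[O+:6]#[C-:9].c1ccc([C:1](=[O:10])[C:5](C2CCC2)=[C:3]=[O:4])cc1`

The two reactions shown share their class: either one, taken from left to right as drawn, is a loss of carbon monoxide from a furan-2,3-dione to an alpha-oxoketene.

The single change between the two structures is the group on C5: a chlorine atom in the chloro member, a cyclobutyl ring in the cyclobutyl member. The left-hand side of each reaction holds one molecule, a five-membered ring of C1, C5, C3, C9 and O10, with a phenyl group on C1 and the carbonyl oxygens O4 on C3 and O6 on C9. The right-hand side holds two molecules: carbon monoxide, made of C9 and O6, and an open-chain alpha-oxoketene, in which C5 links the ketene carbon C3 to the ketone carbon C1. In both members O10-C9 and C9-C3 break, and the ring is gone. C9-O6 rises to a triple bond. O10-C1 rises to a double bond. C3-C5 rises to a double bond. C5-C1 drops to a single bond. On the left-hand side the changed group sits on the ring atom C5, between C1 and C3; on the right-hand side it sits on C5 as well, the ketene carbon bonded to C3 and C1. C5 belongs to neither bond that breaks, but it is an atom of C3-C5 and C5-C1. The group therefore stands on an atom whose bonds change, and next to C3, an atom of the broken C9-C3.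

The structures of reactants and products were optimised once, in the gas phase, and both media use them; reaction energies are ranked with their signs, the more negative being the lower, and not ranked at 1.0 kcal/mol or less apart; both reaction energies are defined alike: the difference between the separate, relaxed molecules of the two sides, with the left-hand side subtracted; the level B3LYP-D3(BJ)/def2-SVP and electronic energy are common to the four reaction energies. For the reaction energy in the gas phase the calculation returns 29.1 kcal/mol for the chloro member and 24.0 kcal/mol for the cyclobutyl member; the two differ by 5.1 kcal/mol, with the cyclobutyl member the lower. Taken in a conductor-like polarizable continuum model of toluene, the reaction energy is 29.5 kcal/mol in the chloro member's case and 24.8 kcal/mol in the cyclobutyl member's; the cyclobutyl member's reaction energy is the lower of the two, by 4.7 kcal/mol. The difference, the cyclobutyl member's reaction energy less the chloro member's, is itself a reaction energy: that of a formal exchange, the cyclobutyl member's reaction run forwards and the chloro member's run backwards. From the gas phase to the conductor-like model of toluene, +0.4 kcal/mol is the shift of the chloro member's reaction energy and +0.8 kcal/mol that of the cyclobutyl member's; that takes the difference from -5.1 kcal/mol to -4.7 kcal/mol: a change of 0.4 kcal/mol. From 235 reactions of this class 341 pairs were formed and counted: signs aside, the median is 0.9 kcal/mol for a reaction energy's shift and 0.2 kcal/mol for a difference's change, and 0.5 kcal/mol bounds the change in eight pairs out of ten; a lower member can be named in the gas phase in 196 pairs: in the conductor-like model of toluene the same member is lower in 190, the other in none, and the call is too close in 6; this pair is part of that count. Given a further pair from this class, estimate the difference in the conductor-like model of toluene by the one in the gas phase; eight times out of ten the two lie within 0.5 kcal/mol; of the 196 ranked pairs the ranking survives in 190; single reaction energies are shifted at least twice as much, 0.9 kcal/mol against 0.2 kcal/mol in the median; the counts compare one setting with the other and give no verdict on the continuum model. Held against that rule, this pair's difference changes by 0.4 kcal/mol, within the rule's 0.5 kcal/mol; in the gas phase as in the conductor-like model of toluene, the lower reaction energy belongs to the cyclobutyl member.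

How often such an estimate holds was counted on some computed cases of the class; for further cases it may hold less often.

With the geometries unchanged, a better level, ωB97M-V/def2-TZVP, gives gas-phase reaction energies of +19.8 kcal/mol for the chloro member and +15.9 kcal/mol for the cyclobutyl member.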